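The step is `C/[CH:1]=[N+:8](/C)[O-:4].O=[N+]([O-])[C:6]1=[CH:3]CCC1>>C[C@@H:1]1[N:8](C)[O:4][C@:6]2([N+](=O)[O-])CCC[C@H:3]12`, and the bonds to be made are C1-C3 and O4-C6. No drawn bond breaks, but C1-N8 drops to a single bond and C3-C6 drops to a single bond. C1 carries a methyl group and one hydrogen and is double-bonded to N8, which bears the formal positive charge, a second methyl group and O4 with the formal negative charge. In the other molecule, C3 and C6 are the two ends of the double bond in a five-membered carbon ring, and C6 carries the nitro group. C1 joins C3 and O4 joins C6, so C1, N8, O4, C6 and C3 end up linked in one new ring. In the product, N8 and O4 carry no formal charge.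

As drawn, from left to right, this step is a 1,3-dipolar cycloaddition of a nitrone to an alkene. The group on the reacting carbon of the ring sits under the dipole's middle atom, and the ring that holds the reacting double bond points away from that atom.

The saddle point, where the reacting atoms form a ring of five atoms, and the minima on both sides were optimised at B3LYP-D3(BJ)/def2-SVP. Every other level here is a single point on those geometries. How high is this saddle point at each level, and how much energy lies between the two sides?

For the numbers, what follows is electronic energy at B3LYP-D3(BJ)/def2-SVP in the gas phase, with each barrier counted from the separated molecules, wherever nothing else is named. The climb from the two molecules to the saddle point comes out as a 4.6 kcal/mol barrier above the separated molecules, in electronic energy at B3LYP-D3(BJ)/def2-SVP in the gas phase. The first single point yields a 7.1 kcal/mol barrier above the separated molecules, in electronic energy at M06-2X/6-31G(d)//B3LYP-D3(BJ)/def2-SVP in the gas phase. The second assigns the saddle point a 10.5 kcal/mol barrier above the separated molecules, in electronic energy at PBE0-D3(BJ)/def2-TZVP//B3LYP-D3(BJ)/def2-SVP in the gas phase. The third brings a 12.6 kcal/mol barrier above the separated molecules, in electronic energy at ωB97M-V/def2-TZVP//B3LYP-D3(BJ)/def2-SVP in the gas phase, and the fourth brings a 14.7 kcal/mol barrier above the separated molecules, in electronic energy at ωB97X-D/def2-TZVP//B3LYP-D3(BJ)/def2-SVP in the gas phase.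

Now the far end of the path, the product `C[C@H]1[C@H]2CCC[C@@]2([N+](=O)[O-])ON1C` set against the two reactants. The geometry's own level assigns the step a reaction energy of -33.6 kcal/mol between the separate, relaxed molecules of the two sides, in electronic energy at B3LYP-D3(BJ)/def2-SVP in the gas phase. The single points, taken in the same sequence, begin with a reaction energy of -42.7 kcal/mol between the separate, relaxed molecules of the two sides, in electronic energy at M06-2X/6-31G(d)//B3LYP-D3(BJ)/def2-SVP in the gas phase. Then comes a reaction energy of -32.7 kcal/mol between the separate, relaxed molecules of the two sides, in electronic energy at PBE0-D3(BJ)/def2-TZVP//B3LYP-D3(BJ)/def2-SVP in the gas phase. The last two entries are a reaction energy of -36.9 kcal/mol between the separate, relaxed molecules of the two sides, in electronic energy at ωB97M-V/def2-TZVP//B3LYP-D3(BJ)/def2-SVP in the gas phase and a reaction energy of -32.2 kcal/mol between the separate, relaxed molecules of the two sides, in electronic energy at ωB97X-D/def2-TZVP//B3LYP-D3(BJ)/def2-SVP in the gas phase.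

What remains is the gap between each single point and the level of the geometry, for the barrier of this one saddle point. With B3LYP-D3(BJ)/def2-SVP as the reference, M06-2X/6-31G(d)//B3LYP-D3(BJ)/def2-SVP gives a barrier, counted from the separated molecules, that is 2.5 kcal/mol higher, in electronic energy in the gas phase. Next, with B3LYP-D3(BJ)/def2-SVP as the reference, PBE0-D3(BJ)/def2-TZVP//B3LYP-D3(BJ)/def2-SVP gives a barrier, counted from the separated molecules, that is 5.9 kcal/mol higher, in electronic energy in the gas phase. Then, with B3LYP-D3(BJ)/def2-SVP as the reference, ωB97M-V/def2-TZVP//B3LYP-D3(BJ)/def2-SVP gives a barrier, counted from the separated molecules, that is 8.0 kcal/mol higher, in electronic energy in the gas phase. Finally, with B3LYP-D3(BJ)/def2-SVP as the reference, ωB97X-D/def2-TZVP//B3LYP-D3(BJ)/def2-SVP gives a barrier, counted from the separated molecules, that is 10.1 kcal/mol higher, in electronic energy in the gas phase.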